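In `C/[N+:3]([CH2-:8])=[CH:6]\C#N.C/[CH:2]=[CH:9]/[N+](=O)[O-]>>C[N:3]1[CH2:8][C@@H:2](C)[C@H:9]([N+](=O)[O-])[C@@H:6]1C#N`, a cyano group sits on C6 and a nitro group on C9, with a methyl group on C2 and another on N3, the atom next to the reacting carbons C8 and C6. The step drawn here, read from left to right, is a 1,3-dipolar cycloaddition of an azomethine ylide to an alkene. The left side holds two molecules. The ylide is a three-atom chain: C8, a methylene end with the formal negative charge; N3, with the formal positive charge; and C6, which has one hydrogen and a double bond to N3. The alkene has one hydrogen each on C2 and C9, and its methyl and nitro groups stand trans across the double bond. The right side holds one molecule, with a saturated five-membered ring that contains one nitrogen. Two bonds are new on that side: C6-C9 forms between the cyano-bearing carbon and the nitro-bearing carbon, and C8-C2 forms between the methylene end and the methyl-bearing carbon of the alkene. C9-C2 drops to a single bond. The double bond between nitrogen and C6 is gone, as are the formal charges on N3 and C8. C2, C9 and C6 are drawn as stereocentres in the product. Each reaction energy is taken between the separate, relaxed molecules of the two sides; electronic energies in the gas phase are used throughout; both levels are run on one set of geometries, from B3LYP-D3(BJ)/def2-SVP. From B3LYP-D3(BJ)/def2-SVP to B3LYP-D3(BJ)/def2-TZVP this step's reaction energy goes from -54.5 kcal/mol to -46.9 kcal/mol: the reaction energy shifts by +7.6 kcal/mol. For this class (449 counted steps), the shift has its median at +6.7 kcal/mol; +5.9 kcal/mol to +8.0 kcal/mol holds eight of ten; this step is among those counted and lies inside that span. As to a further step of the class, add 6.7 kcal/mol to its reaction energy at B3LYP-D3(BJ)/def2-SVP to estimate the one at B3LYP-D3(BJ)/def2-TZVP, give or take 1.3 kcal/mol, that span's farthest reach from its median; it is the shift's spread that the margin measures: how near either level comes to the true value is another matter. This step by the rule: -54.5 kcal/mol plus 6.7 kcal/mol comes to -47.8 kcal/mol; the value computed at B3LYP-D3(BJ)/def2-TZVP is -46.9 kcal/mol, a gap of 0.9 kcal/mol, inside the margin. This step's reaction energy is better taken from ωB97M-V/def2-TZVP, which on the same geometries gives -61.9 kcal/mol.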